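Look at today's case with me: `c1[c:10]([O:6][C:1](C)(C)[CH:3]=[CH2:4])[cH:9][c:8]2[C@H](N(CC[c:5]2c1)C)c1ccccc1>>c1cccc(c1)[C@@H]1[C:8]2=[C:5](C=C[C:10](=[O:6])[C@@H:9]2[CH2:4][CH:3]=[C:1](C)C)CCN1C`.

The forecaster thought at once of the benzene ring, and it reasoned that the step would give up the ring's stabilisation. What happens here is a Claisen shift of an allyl aryl ether.

What can you read off the drawing yourself? In the reactant, O6 joins the ring carbon C10 to C1, and C1 carries two methyl groups and a vinyl group made of C3 and C4. C9 is the ring neighbour of C10 on the side of C8. In the product, the new bond C4-C9 forms and C1-O6 breaks. O6-C10 turns into a double bond, C3-C1 becomes a double bond and C4-C3 drops to a single bond. In the ring, C5-C8 turns into a double bond, while C10-C9 and C8-C9 drop to single bonds.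

Now back to the forecaster. How high should the barrier be? The forecaster judged that losing the benzene ring would make the step costly. It reasoned that the two methyl groups on C1 would change the balance. It argued that the tertiary carbon-oxygen bond should be weaker, and that the methyl groups should stabilise positive character at C1. It expected these effects to bring the barrier down. The forecaster thought that C9 would be the harder ortho position to reach, and that this penalty should offset part of the gain. The forecaster assumed that the terminal methylene C4 would soften that penalty.

And the bonds at the saddle point? The forecaster reasoned that C1-O6 would be strongly stretched, since the tertiary end should stabilise the opening carbon. The forecaster concluded that C4-C9 should be long as well, since bond making would come more slowly and the site at C9 should discourage close approach.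

Now to the calculation. The measure is gas-phase electronic energy, from the starting minimum, except where stated. Both geometries and energies come from OrbMol v2 (a neural network potential).

How high is the barrier, then? The computation shows a barrier of 33.6 kcal/mol, and the blind guess of 32.5 kcal/mol for the barrier lies 1.1 kcal/mol under the calculated value. What about the balance between the two sides? The step comes with a reaction energy of 6.7 kcal/mol, between the path's two minima. The path began from a single initial conformer.

How far have the bonds changed at the saddle point? Wiberg bond orders were computed with GFN2-xTB. The two bonds that form and break show a bond order of 0.34 for C4-C9 in the transition structure and a bond order of 0.27 for C1-O6. The ring bonds have a bond order of 1.20 for C10-C9, a bond order of 1.25 for C8-C9 and a bond order of 1.53 for C5-C8. On the oxygen and the three-carbon chain you read a bond order of 1.44 for O6-C10, a bond order of 1.40 for C3-C1 and a bond order of 1.49 for C4-C3.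

Finally, the lengths. In the ether of the reactant you find C1-O6 of length 1.45 Å at the reactant end of the path. The saddle point shows C1-O6 measuring 2.12 Å at the transition state, and the forecast of 2.30 Å for C1-O6 is 0.18 Å longer than the calculated value. And the forming bond? The product has C4-C9 measuring 1.57 Å in the path's last minimum. At the transition state the calculation returns C4-C9 of length 2.17 Å at the saddle. The forecast of 2.40 Å for C4-C9 is 0.23 Å longer than the calculated value. The potential was built to copy ωB97M-V/def2-TZVPD. The energy of the saddle point was lowered by three tenths of a kcal/mol, to match DFT on similar steps.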